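Which bonds must be made and changed in `[CH:4]#[N+:5][O-:3].Clc1ccc([CH:9]=[CH2:8])cc1>>Clc1ccc([C@@H:9]2[O:3][N:5]=[CH:4][CH2:8]2)cc1`, what sits at the reacting atoms, and how high is the barrier? As drawn, from left to right, this step is a 1,3-dipolar cycloaddition of a nitrile oxide to an alkene.

Two bonds have to be made: C4-C8 and O3-C9. Two drawn multiple bonds give way to them. C4-N5 drops from a triple to a double bond, and C8-C9 drops from a double to a single bond. The first molecule, `[CH:4]#[N+:5][O-:3]`, is a nitrile oxide with a bare carbon end: C4 carries one hydrogen and, beyond that, only N5. N5 stands between C4 and O3 and bears the formal positive charge, while O3 bears the formal negative charge. The molecule thus presents a chain of three atoms, C4, N5 and O3, with carbon at one end and oxygen at the other.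

The second molecule, `Clc1ccc([CH:9]=[CH2:8])cc1`, is a styrene. C8 is the methylene end of the vinyl group and carries two hydrogens. C9 carries one hydrogen and a benzene ring, and that ring bears a chlorine atom para to C9. As drawn, the carbon end C4 pairs with the methylene end C8, and the oxygen end O3 pairs with the ring-bearing C9.

In the product, `Clc1ccc([C@@H:9]2[O:3][N:5]=[CH:4][CH2:8]2)cc1`, a five-membered ring closes through O3, N5, C4, C8 and C9, and the formal charges are gone. C4 keeps its hydrogen and now bears C8 as well. C9 keeps its hydrogen and its chlorophenyl ring, now bears O3, and is drawn as a stereocentre of one configuration.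

Gas phase, electronic energies, barriers from the separated molecules; the geometries come from B3LYP-D3(BJ)/def2-SVP. At B3LYP-D3(BJ)/def2-SVP this step's barrier is 8.1 kcal/mol, at B3LYP-D3(BJ)/def2-TZVP 9.8 kcal/mol: a move by +1.7 kcal/mol. Over 1,453 steps of the class, computed alike, that change has a median of +2.9 kcal/mol; its middle eight tenths run from +2.1 kcal/mol to +4.0 kcal/mol: this step lies under the lower end of that span. For a next step of this class computed alike: add the class's median to the barrier at B3LYP-D3(BJ)/def2-SVP and allow for 1.1 kcal/mol: so near the sum came to the barrier at B3LYP-D3(BJ)/def2-TZVP in eight of ten or more of these steps. This step's own sum, 11.0 kcal/mol, misses its barrier at B3LYP-D3(BJ)/def2-TZVP by 1.2 kcal/mol: more than the allowance.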